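In the reactant `C1CCC(/[CH:9]=[CH:1]/[O:3][CH2:2][CH:6]=[CH2:4])C1`, a cyclopentyl group on C9 is the one substituent on the reacting atoms; every other position on them carries hydrogen. The ring is a saturated five-membered carbocycle, attached through one of its carbons. C9 bears that ring and one hydrogen and is doubly bonded to C1, which bears one hydrogen and the ether oxygen O3. As drawn, the cyclopentyl group and O3 stand on opposite sides of this double bond. The second substituent on O3 is C2, a methylene carbon. C2 is attached to C6, which bears one hydrogen, and C6 is doubly bonded to C4, a terminal methylene end. The six atoms C9, C1, O3, C2, C6 and C4 thus form one open chain, with O3 in its interior and C9 and C4 at its two ends.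

In the reaction, a new bond forms between the ends of this chain, C9-C4, and O3-C2 breaks in the same step. C1-O3 rises to a double bond and C9-C1 drops to a single bond. On the other arm, C2-C6 rises to a double bond and C6-C4 drops to a single bond.

The product is `[CH2:2]=[CH:6][CH2:4][C@H:9]([CH:1]=[O:3])C1CCCC1`, an aldehyde. O3 is its carbonyl oxygen, and C1 is the aldehyde carbon, still bearing its one hydrogen. The cyclopentyl group remains on C9, which is now a stereocentre, drawn with one configuration and carrying hydrogen, the ring, the aldehyde carbon C1 and the methylene carbon C4. The three-carbon arm is now attached through C4, and C2, once bound to oxygen, is the terminal methylene end of its double bond.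

A card of this reaction's class is counted over 53 reactions that we have computed ourselves, each with a path that joins its two ends; each is, as drawn, a Claisen-type [3,3]-sigmatropic rearrangement of an allyl vinyl or allyl aryl ether, sulfide or amine; all of them are computed here along the path that passes through a chair-shaped saddle point, start from a 1-substituted allyl vinyl ether, and vary in the (E) group on the end carbon of the vinyl part. At ωB97M-V/def2-TZVP//B3LYP-D3(BJ)/def2-SVP in the gas phase, all energies are electronic; a barrier counts from the minimum at the reactant end of the path. From 28.3 kcal/mol to 32.2 kcal/mol run the middle eight tenths of the card's barriers; the median of all is 30.5 kcal/mol. How far such an estimate carries, the members show: left out in turn and given the median of the others, they are missed by 1.0 kcal/mol on the mean; for 79% of them the estimate lies within two kcal/mol. This reaction's own estimate, made without it, is 30.5 kcal/mol. The calculation gives a barrier of 30.5 kcal/mol. Against the card's middle eight tenths this barrier lies inside the span. The estimate came out exactly right, to the tenth; the card's mean error is 1.0 kcal/mol. At the saddle point, C9-C4: between 2.35 Å and 2.40 Å in eight of ten of the card's reactions, 2.37 Å by the card's estimate, 2.36 Å in the calculation; O3-C2: between 1.92 Å and 1.98 Å in eight of ten of the card's reactions, 1.95 Å by the card's estimate, 1.93 Å in the calculation. Judged by how far the bond changes have come, the transition state is central.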